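How far along its path does the saddle point of this step lie, and where does that stand among steps of its kind?

Let us begin with the bonds: in `COC(OC)/[CH:6]=[S+:2]/[O-:9].FC(F)(F)[C:1]#[CH:5]>>COC(OC)[C@H:6]1[S:2][O:9][C:1](C(F)(F)F)=[CH:5]1` two bonds have to be made, C6-C5 and O9-C1, and none is drawn as broken outright.

Now take the structures one at a time. One reactant, `COC(/[CH:6]=[S+:2]/[O-:9])OC`, has carbon C6 joined by a double bond to sulfur S2, and S2 carries oxygen O9. As drawn, S2 has a formal plus charge and O9 a formal minus charge. The other reactant, `[CH:5]#[C:1]C(F)(F)F`, is an alkyne, with C1 and C5 joined by a triple bond.

What sits on these atoms? C6 bears one hydrogen and a carbon that carries two methoxy groups and a hydrogen of its own. C1 bears the trifluoromethyl group. C5 bears a hydrogen, the terminal one of the alkyne. S2 and O9 bear no further groups.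

As drawn, from left to right, this step is a 1,3-dipolar cycloaddition of a sulfine (a thiocarbonyl oxide) to an alkyne.

Let us walk through the change atom by atom. Of the two alkyne carbons, C5 goes to carbon C6, and C1, the one with the trifluoromethyl group, goes to oxygen O9. C6-S2 drops to a single bond, and C5-C1 drops to a double bond. S2 and O9 are joined by a single line on both sides of the arrow as drawn.

The product is `COC(OC)[C@@H:6]1[CH:5]=[C:1](C(F)(F)F)[O:9][S:2]1`, and it carries no formal charge. Its ring holds five atoms: C6, S2, O9, C1 and C5, in that order around the ring. Sulfur S2 stands between C6 and O9, and the ring's double bond lies between C1 and C5. C6 is the ring's one saturated carbon, and the product is drawn with a fixed configuration there. C1 now bears O9 and the trifluoromethyl group, and C5 bears C6 and its hydrogen. The methoxy groups and the trifluoromethyl group stand outside the list of bonds that change.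

At the saddle point, the reacting atoms C6, S2, O9, C1 and C5 form a ring of five atoms, with C6-C5 and O9-C1 both in the making.

At B3LYP-D3(BJ)/def2-SVP in the gas phase: electronic energies, counted from the complex of the two partners; a bond's progress is the share made of its change in Wiberg bond order between the path's two ends.

12.6 kcal/mol is the barrier, -65.2 kcal/mol the reaction energy.

The saddle point in numbers: C6-C5 2.18 Å (bond order 0.35) and O9-C1 2.20 Å (bond order 0.26).

There the two forming bonds have come 29% of their way on the mean; in its class, 405 steps computed alike, the median is 30% and eight of ten lie between 28% and 31%: this step lies at the lower edge of that span, within a point of its end.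

These steps split at their median reaction energy, -57.5 kcal/mol: the more downhill half has its saddle points at a median of 29%, the other half at 30%: within a point of each other: in this class the two halves do not part; this step is of the more downhill half.

Three classes, computed alike and ordered by their median reaction energies, each with that median and, behind it, the median of how far the bonds have come at its saddle points: this step's own class, 405 steps: -57.5 kcal/mol, 30%; 90 steps of the kind a Wolff rearrangement: -23.2 kcal/mol, 40%; 408 steps of the kind a cheletropic loss of sulfur dioxide from a 3-sulfolene to a diene: +1.1 kcal/mol, 54%.

In this step's class the bonds have come within 2 points of the class's median in eight of ten or more of the steps: so much to allow for on a next step of the class. The def2-SVP basis is too small for the bonds of oxidised sulfur. With the geometries unchanged, a better level, ωB97M-V/def2-TZVP, gives this step a barrier of 20.0 kcal/mol and a reaction energy of -54.9 kcal/mol. At ωB97M-V/def2-TZVP the median reaction energy for this step's class would be about -50 kcal/mol in place of -57.5 kcal/mol. At ωB97M-V/def2-TZVP the median reaction energy for the Wolff rearrangement would be about -33 kcal/mol in place of -23.2 kcal/mol. At ωB97M-V/def2-TZVP the median reaction energy for the cheletropic loss of sulfur dioxide from a 3-sulfolene to a diene would be about +14 kcal/mol in place of +1.1 kcal/mol.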